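`C/[N:8]=[CH:3]/[O:6][CH:2]=O>>C[N:8]([CH:3]=[O:6])[CH:2]=O`

`C/[N:8]=[CH:3]/[O:6][C:2](=O)c1ccco1>>C[N:8]([CH:3]=[O:6])[C:2](=O)c1ccco1`

The pair shown is made of two reactions of a single class: each time, from left to right as drawn, a Mumm rearrangement.

One group separates the two reactions: the hydrogen member carries a hydrogen on C2, and the 2-furyl member carries a 2-furyl group there. That group is a five-membered ring with one oxygen in it, attached through the ring carbon next to that oxygen. The left-hand side of each reaction is a single molecule with an open-chain reacting core. In it, N8 carries a methyl group and is double-bonded to C3, C3 carries one hydrogen and is single-bonded to O6, and O6 is bonded to the carbonyl carbon C2. The right-hand side is again a single molecule. Here N8 carries the methyl group, C3 and C2, and O6 is the carbonyl oxygen of C3. In both members the right-hand side has a bond N8-C2 that the left-hand side lacks, and the bond O6-C2 is gone. C3-O6 rises to a double bond, and C3-N8 drops to a single bond. On both sides the changed group stands directly on C2, an atom whose bonds change.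

The four reaction energies are computed at B3LYP-D3(BJ)/def2-SVP for the gas phase; both reaction energies are defined alike: the difference between the reactant and the product, each at its lowest located minimum, with the left-hand side subtracted; structures are not part of the comparison: reactants and products are those of B3LYP-D3(BJ)/def2-SVP, and so are the harmonic frequencies; two reaction energies within 1.0 kcal/mol of each other are too close to call; otherwise the more negative one is named as the lower; in the free energies the temperature is 298.15 K and each molecule is an ideal gas at 1 atm.

In electronic energy, -23.0 kcal/mol is computed as the reaction energy of the hydrogen member, -21.5 kcal/mol as that of the 2-furyl member; the difference comes to 1.5 kcal/mol, and the lower value belongs to the hydrogen member.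

For the reaction energy in free energy the calculation returns -22.0 kcal/mol for the hydrogen member and -20.3 kcal/mol for the 2-furyl member: the hydrogen member is lower in reaction energy by 1.7 kcal/mol.

Subtracting the hydrogen member's reaction energy from the 2-furyl member's gives the energy of a formal exchange: the 2-furyl member's reaction forwards, the hydrogen member's backwards.

On going from electronic energy to free energy the reaction energy of the hydrogen member shifts by +1.0 kcal/mol, the one of the 2-furyl member by +1.2 kcal/mol; the difference reads +1.5 kcal/mol in electronic energy and +1.7 kcal/mol in free energy and so changes by 0.2 kcal/mol.

For 141 counted pairs from 117 reactions of the class, a reaction energy shifts by 1.6 kcal/mol in the median, a difference by 0.6 kcal/mol (sizes only); eight in ten differences change by 1.0 kcal/mol at most; ranking is possible in electronic energy for 100 pairs: in free energy the ranking comes out the same in 95, opposite in none, too close to call in 5; the pairs counted for the class include this pair.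

Given a further pair from this class, no correction is applied: the difference in electronic energy is taken over in free energy, and eight times out of ten that misses by 1.0 kcal/mol or less; the lower member stays the lower in 95 of 100 pairs that can be ranked; single reaction energies are shifted at least twice as much, 1.6 kcal/mol against 0.6 kcal/mol in the median; the counts compare one setting with the other and give no verdict on the harmonic treatment.

This pair's own difference changes by 0.2 kcal/mol between the two settings, within the rule's 1.0 kcal/mol; and the hydrogen member keeps the lower reaction energy from electronic energy to free energy.

How often such an estimate holds was counted on some computed cases of the class; for further cases it may hold less often.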